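Two small molecules meet in `C[C:6]#[CH:4].FC(F)[S:7][OH:2]>>C/[CH:6]=[CH:4]/[S@@:7](C(F)F)=[O:2]`. On the alkyne, C6 carries the methyl group and C4, the other end of the triple bond, carries its own hydrogen. In the other molecule, S7 bears the difluoromethyl group and O2, and O2 bears H2. Two bonds form, C6-H2 and C4-S7, and one breaks, O2-H2. In the drawn product, C4 carries S7 and its own hydrogen, C6 carries the former H2 and the methyl group, and O2 stays on S7, now joined to it by a double bond. The link between C6 and C4 is triple on the left and double on the right.

The step drawn here, read from left to right, is a syn addition of a sulfenic acid to an alkyne over five centres, giving the vinyl sulfoxide.

How high is the barrier of this step? From which point is the climb counted, and how far does the number move with that choice? What do other levels give on the same geometries, and what does a surrounding continuum do to the climb?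

Unless something else is named, an energy here is an electronic energy at ωB97M-V/def2-TZVP on geometries from B3LYP-D3(BJ)/def2-SVP in the gas phase and a barrier is counted from the separated molecules. The calculation places the step behind an 18.8 kcal/mol barrier at ωB97M-V/def2-TZVP//B3LYP-D3(BJ)/def2-SVP in the gas phase, in electronic energy, above the separated molecules.

That count begins with the two molecules apart. The partners also form a complex, and this minimum at the reactant end of the path is a starting point of its own. Counted from it, the same saddle point stands at a 25.4 kcal/mol barrier at ωB97M-V/def2-TZVP//B3LYP-D3(BJ)/def2-SVP in the gas phase, in electronic energy, above the complex of the two partners. The level used for the geometries offers a second view of the distance between these two zeros. Counted from the complex of the two partners the barrier in electronic energy at B3LYP-D3(BJ)/def2-SVP in the gas phase is 9.3 kcal/mol higher than counted from the separated molecules. Keep basis-set superposition in mind: with a double-zeta basis, partners that sit close use each other's basis functions, so the complex and the saddle point both come out a few kcal/mol too low relative to the separated molecules.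

A further question concerns the method applied to one unchanged set of structures, and the reference for this comparison is again the level of the geometries. On the geometries optimised at B3LYP-D3(BJ)/def2-SVP, the saddle point's and those of the minima on both sides, the barrier in electronic energy above the separated molecules in the gas phase comes to 13.0 kcal/mol at B3LYP-D3(BJ)/def2-SVP, 12.4 kcal/mol at B3LYP-D3(BJ)/6-31G(d), 10.5 kcal/mol at PBE0-D3(BJ)/def2-SVP and 18.8 kcal/mol at ωB97M-V/def2-TZVP. One comparison leaves the functional in place: set against B3LYP-D3(BJ)/def2-SVP, B3LYP-D3(BJ)/6-31G(d)//B3LYP-D3(BJ)/def2-SVP moves the barrier, counted from the separated molecules, by 0.6 kcal/mol: the two values count as about the same; both barriers are in electronic energy in the gas phase. The remaining comparison leaves the basis set in place: set against B3LYP-D3(BJ)/def2-SVP, PBE0-D3(BJ)/def2-SVP//B3LYP-D3(BJ)/def2-SVP lowers the barrier, counted from the separated molecules, by 2.5 kcal/mol; both barriers are in electronic energy in the gas phase.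

The surrounding medium is the last thing varied here. Two continuum models of one solvent come next: going from the gas phase to a conductor-like polarizable continuum model of acetonitrile at B3LYP-D3(BJ)/def2-SVP, in electronic energy, raises the barrier, counted from the separated molecules, by 3.3 kcal/mol, and going from the gas phase to the SMD (solvation model based on density) continuum model of acetonitrile at B3LYP-D3(BJ)/def2-SVP, in electronic energy, raises the barrier, counted from the separated molecules, by 3.2 kcal/mol. The same two models of a second solvent complete the comparison: going from the gas phase to a conductor-like polarizable continuum model of toluene at B3LYP-D3(BJ)/def2-SVP, in electronic energy, raises the barrier, counted from the separated molecules, by 1.9 kcal/mol, and going from the gas phase to the SMD (solvation model based on density) continuum model of toluene at B3LYP-D3(BJ)/def2-SVP, in electronic energy, raises the barrier, counted from the separated molecules, by 1.6 kcal/mol.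

Where does the step lead, once the vinyl sulfoxide has formed? The step has a reaction energy of -13.0 kcal/mol at B3LYP-D3(BJ)/def2-SVP in the gas phase, in electronic energy, between the minima at the two ends of the path. The path shows a reaction energy of -19.9 kcal/mol at ωB97M-V/def2-TZVP//B3LYP-D3(BJ)/def2-SVP in the gas phase, in electronic energy, between the minima at the two ends of the path.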